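The bonds to be made and broken are named by the labels of `CCOC(=O)[CH2:7][C:6](=O)[CH:3]=[N+:5]=[N-:2]>>CCOC(=O)[CH2:7][CH:3]=[C:6]=O.[N:5]#[N:2]`: C7-C3 forms, while C7-C6 and C3-N5 break. The step drawn here, read from left to right, is a Wolff rearrangement. The reactant side holds one molecule, `CCOC(=O)[CH2:7][C:6](=O)[CH:3]=[N+:5]=[N-:2]`, an ethyl ester whose chain runs through the methylene carbon C7 and the ketone carbon C6 to the diazo carbon C3. The diazo group consists of C3, N5 and N2, with a formal positive charge on N5 and a formal negative charge on N2. The ester group stands on C7, the carbonyl oxygen on C6, and a single hydrogen on C3. The product side holds two molecules, the ketene `CCOC(=O)[CH2:7][CH:3]=[C:6]=O` and dinitrogen `[N:5]#[N:2]`, and neither carries a formal charge. The new bond C7-C3 places the methylene carbon with its ester group on the former diazo carbon. With C7-C6 broken, C6 keeps its oxygen and C6-C3 rises to a double bond, which gives the ketene its chain of two carbons and one oxygen joined by double bonds. With C3-N5 broken, N5 and N2 stand apart as a molecule of their own, and N5-N2 rises to a triple bond. Energies, geometries and harmonic frequencies alike come from B3LYP-D3(BJ)/def2-SVP, gas phase; a reaction energy here is the product side's energy less the reactant side's, taken between the separate, relaxed molecules of the two sides; the class is one in which one molecule becomes two; each species counts as an ideal gas at 1 atm, 298.15 K. This step's reaction energy is -21.1 kcal/mol in electronic energy and -34.2 kcal/mol in free energy: a correction of -13.1 kcal/mol. One molecule ends as two, so vibration has turned into free motion: the entropy term alone comes to -11.1 kcal/mol; beside the entropy term stands -2.0 kcal/mol of zero-point energy and thermal enthalpy. Across all classes, over 8,144 computed steps in which one molecule becomes two (none larger than 24 non-hydrogen atoms), -15.1 kcal/mol is the median correction, and from -17.1 kcal/mol to -13.3 kcal/mol lie four in five; a step of an unknown class can go by this: take 15.1 kcal/mol off its electronic reaction energy, give or take 2.0 kcal/mol. The margin is too narrow for some kinds of splitting, though, which take off about 18 kcal/mol. The 110 steps counted for this class have their median correction at -12.7 kcal/mol, and four in five of the corrections lie between -13.3 kcal/mol and -12.1 kcal/mol; this step's own correction lies inside that range. The finer rule puts the reaction energy in free energy of a further step of the class at its electronic reaction energy less 12.7 kcal/mol, margin 0.6 kcal/mol, as far as that range reaches from the median; what the margin covers is the correction's spread, not the error of a reaction energy. Here the rule by the count of molecules yields -36.2 kcal/mol and the calculation -34.2 kcal/mol: a gap of 2.0 kcal/mol, inside that rule's margin of 2.0 kcal/mol. The class's rule on this step: -21.1 kcal/mol less 12.7 kcal/mol gives -33.8 kcal/mol, 0.4 kcal/mol from the computed -34.2 kcal/mol, inside the class's margin of 0.6 kcal/mol; on this step the class's rule is the closer of the two. B3LYP-D3(BJ)/def2-SVP puts this step's electronic reaction energy too high: on the same geometries ωB97M-V/def2-TZVP gives -32.8 kcal/mol.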